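The methylthio member is `CO[C:10]1=[CH:7][C@H:5]2[O:8][C:4](=O)[C@@H:2]1[C:11](SC)=[C:9]2C>>CO[c:10]1[cH:7][cH:5][c:9](C)[c:11](SC)[cH:2]1.O=[C:4]=[O:8]`, and the methoxy member is `CO[C:10]1=[CH:7][C@H:5]2[O:8][C:4](=O)[C@@H:2]1[C:11](OC)=[C:9]2C>>CO[c:10]1[cH:7][cH:5][c:9](C)[c:11](OC)[cH:2]1.O=[C:4]=[O:8]`.

Each of the two reactions drawn here, read from left to right, is a retro-Diels-Alder loss of carbon dioxide from the bicyclic adduct of a 2-pyrone and an alkyne.

The single change between the two structures is the group on C11: a methylthio group in the methylthio member, a methoxy group in the methoxy member. Everything else in the drawings is common to the two. Each reactant is built on a six-membered carbon ring of C2, C10, C7, C5, C9 and C11, with double bonds C10-C7 and C11-C9. C10 carries a methoxy group and C9 a methyl group. C2 and C5 stand opposite each other in that ring, and a bridge joins them: C2 is bonded to C4, C4 to O8 and O8 to C5, and C4 also carries a carbonyl oxygen. In both members two bonds break, C2-C4 and C5-O8, and no bond forms between atoms that were apart. O8-C4 rises to a double bond. The varied group stands on neither of the breaking bonds: C11 is bonded directly to C2, an atom that loses a bond, and lies two bonds from C5 through C9. The products are carbon dioxide, made of C4, O8 and the carbonyl oxygen, and a benzene ring on the six ring carbons, with a methoxy group on C10, a methyl group on C9 and the varied group on C11.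

Both members' barriers are counted from the reactant at its lowest located minimum; gaps of 1.0 kcal/mol or less are left uncalled; the numbers compared are electronic energies in the gas phase; both levels use one set of geometries, optimised at B3LYP-D3(BJ)/def2-SVP.

At B3LYP/def2-SVP the calculation gives 13.0 kcal/mol for the methylthio member and 10.3 kcal/mol for the methoxy member; between the two lies a gap of 2.7 kcal/mol, the methoxy member being the lower.

At B3LYP-D3(BJ)/def2-SVP, the methylthio member has a barrier of 12.1 kcal/mol and the methoxy member one of 9.8 kcal/mol; the gap is 2.3 kcal/mol, and the lower barrier is the methoxy member's.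

From B3LYP/def2-SVP to B3LYP-D3(BJ)/def2-SVP the methylthio member's barrier moves by -0.9 kcal/mol and the methoxy member's by -0.5 kcal/mol: the gap (the methoxy member's barrier less the methylthio member's) goes from -2.7 kcal/mol to -2.3 kcal/mol and so moves by 0.4 kcal/mol.

With 329 pairs of 247 reactions of this class counted, by size, the median move is 0.3 kcal/mol for a barrier and 0.1 kcal/mol for a gap, and eight gaps of ten move by 0.3 kcal/mol or less; the order that is called at B3LYP/def2-SVP, in 126 pairs, stands at B3LYP-D3(BJ)/def2-SVP in 116, is turned round in none and is too close to call in 10; the class's count takes in this pair too.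

Turning to a further pair of the class, the estimate of the gap at B3LYP-D3(BJ)/def2-SVP is the gap at B3LYP/def2-SVP, to within 0.3 kcal/mol in eight cases of ten; against a gap's 0.1 kcal/mol, a barrier's own median move is 0.3 kcal/mol: twice as much or more; none of these numbers says how accurate either level is.

For this pair the gap's move is 0.4 kcal/mol: beyond the 0.3 kcal/mol that covers eight cases of ten; and the order stands: the lower barrier is the methoxy member's at B3LYP/def2-SVP and at B3LYP-D3(BJ)/def2-SVP.

How often such an estimate holds was counted on some computed cases of the class; for further cases it may hold less often.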